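`CN1[CH2:8][CH:3]=[CH:6][CH2:9]1>>Cn1[cH:8][cH:3][cH:6][cH:9]1.[H][H]`

`CN1[CH2:8][CH:3]=[C:6](O[Si](C)(C)C)[CH2:9]1>>Cn1[cH:8][cH:3][c:6](O[Si](C)(C)C)[cH:9]1.[H][H]`

The two reactions shown share their class: either one, taken from left to right as drawn, is a loss of dihydrogen from a five-membered ring (a 1,4-elimination across the ring).

The hydrogen member and the trimethylsiloxy member share a left-hand skeleton: a five-membered ring of one nitrogen and four carbons, with a methyl group on the nitrogen. Around the ring, the nitrogen is bonded to C8 and C9, C8 to C3, C3 to C6 and C6 to C9. C8 carries H8, C9 carries H9, and C3-C6 is the ring double bond. The right-hand side of each reaction holds two molecules: a pyrrole ring and dihydrogen. In both, H8-H9 is a new bond, while C8-H8 and C9-H9 are gone. Within the ring, C8-C3 rises to a double bond, C6-C9 rises to a double bond, and C3-C6 drops to a single bond. The one change of group is at C6. In the hydrogen member, C6 bears a hydrogen atom; in the trimethylsiloxy member, it bears an oxygen atom linked to a silicon atom with three methyl groups. On the left-hand side, this group stands on C6, a carbon of the ring double bond and next to C9. On the right-hand side, it stands on C6 between C3 and C9. C6 carries neither H8 nor H9.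

Gas phase and electronic energy are common to the four reaction energies; at neither level is a structure relaxed again: reactants and products stand as optimised at B3LYP-D3(BJ)/def2-SVP; right-hand side less left-hand side, taken between the separate, relaxed molecules of the two sides: that is either member's reaction energy; lower means further towards the negative; at 1.0 kcal/mol or less apart, two reaction energies are too close to call.

At B3LYP-D3(BJ)/def2-SVP the hydrogen member shows a reaction energy of 3.6 kcal/mol, the trimethylsiloxy member one of 9.3 kcal/mol: the hydrogen member is lower in reaction energy by 5.7 kcal/mol.

At ωB97M-V/def2-TZVP, 5.3 kcal/mol is computed as the reaction energy of the hydrogen member, 11.2 kcal/mol as that of the trimethylsiloxy member; the two differ by 5.9 kcal/mol, with the hydrogen member the lower.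

On paper, the trimethylsiloxy member's reaction forwards and the hydrogen member's backwards add up to an exchange, whose energy is the trimethylsiloxy member's reaction energy less the hydrogen member's.

As the level changes, the hydrogen member's reaction energy shifts by +1.7 kcal/mol, the trimethylsiloxy member's by +1.9 kcal/mol; the difference reads +5.7 kcal/mol at B3LYP-D3(BJ)/def2-SVP and +5.9 kcal/mol at ωB97M-V/def2-TZVP and so changes by 0.2 kcal/mol.

For 213 pairs from 178 reactions of the class, the median shift of a reaction energy is 1.5 kcal/mol in size, the median change of a difference 0.1 kcal/mol; eight in ten differences change by 0.3 kcal/mol or less; ranking is possible at B3LYP-D3(BJ)/def2-SVP for 88 pairs: at ωB97M-V/def2-TZVP the ranking comes out the same in 83, opposite in none, too close to call in 5; that count includes this pair.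

For one more pair from the class, carry the difference at B3LYP-D3(BJ)/def2-SVP over unchanged; eight times out of ten the difference at ωB97M-V/def2-TZVP lies within 0.3 kcal/mol of that; of the 88 ranked pairs the ranking survives in 83; one reaction energy alone shifts by 1.5 kcal/mol in the median, at least double the 0.1 kcal/mol of a difference; whether either level is right in itself, these counts do not say.

For this pair the rule is off by 0.2 kcal/mol, a miss within the 0.3 kcal/mol that covers eight pairs in ten; at B3LYP-D3(BJ)/def2-SVP as at ωB97M-V/def2-TZVP, the lower reaction energy belongs to the hydrogen member.

How often such an estimate holds was counted on some computed cases of the class; for further cases it may hold less often.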